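This case starts from one structure, `[CH2:9]=[CH:6][C@H:5]([O:1][C:3]#[N:7])c1cccc(F)c1`, and its interest lies in what is attached to C5. That carbon carries a hydrogen, a meta-fluorophenyl ring, the cyanate oxygen O1 and the vinyl group built from C6 and C9. From O1 the chain runs to C3 and on to N7, which stands at the free end of the cyanate group. C9 is the methylene end of the vinyl group. Counting along the atoms N7, C3, O1, C5, C6 and C9 shows the two ends that must meet. The fluorine stands on the aryl ring, and no bond to it changes.

Two paths leave this structure: `Fc1cccc([C@H:5]([CH:6]=[CH2:9])[O:1][C:3]#[N:7])c1>>Fc1cccc(/[CH:5]=[CH:6]/[CH2:9][N:7]=[C:3]=[O:1])c1` and `Fc1cccc([C@H:5]([CH:6]=[CH2:9])[O:1][C:3]#[N:7])c1>>Fc1cccc(/[CH:5]=[CH:6]\[CH2:9][N:7]=[C:3]=[O:1])c1`. Their product sides are `[O:1]=[C:3]=[N:7][CH2:9]/[CH:6]=[CH:5]/c1cccc(F)c1`, the E-alkene, and `[O:1]=[C:3]=[N:7][CH2:9]/[CH:6]=[CH:5]\c1cccc(F)c1`, the Z-alkene. On both paths N7-C9 forms and O1-C5 breaks. C5-C6 rises to a double bond and C6-C9 drops to a single bond. C3-O1 rises to a double bond, while N7-C3 goes from triple to double as drawn. The list of changing bonds is therefore the same for the two paths, and the reacting atoms form a ring of six atoms at each transition state. What parts the paths is the geometry of the new alkene: the aryl ring and the C9 methylene stand on opposite sides in the E-alkene and on the same side in the Z-alkene.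

From the structures one would expect the aryl ring on C5 to be what tells the two paths apart. The forecaster pictured a chair-like ring in both cases. It reasoned that the aryl ring would sit pseudo-equatorial on the way to the E-alkene and would point away from the cyanate atoms. It reasoned that the same ring would have to lie pseudo-axial on the way to the Z-alkene, folded over the migrating cyanate fragment. The developing cis contact between the aryl ring and the C9 methylene should add to that, and the aryl ring should conjugate less well with the new double bond. The forecaster judged that the meta fluorine would affect both paths equally. The forecaster expected that the E-alkene path would have the lower barrier, and it guessed one definite figure for the gap.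

Unless something else is named, an energy here is an electronic energy at ωB97M-V/def2-TZVP on geometries from B3LYP-D3(BJ)/def2-SVP in the gas phase, and a barrier is counted from the reactant at its lowest located minimum. On the barriers themselves, the blind forecast that the E-alkene path would have the lower barrier holds: the barrier in electronic energy above the reactant at its lowest located minimum at ωB97M-V/def2-TZVP//B3LYP-D3(BJ)/def2-SVP in the gas phase on the E-alkene path, 15.2 kcal/mol, is lower than that on the Z-alkene path, 18.4 kcal/mol. The size of the separation comes next, and the blind forecast of 2.5 kcal/mol for the gap by which the E-alkene path would lie below the other, both barriers taken in electronic energy above the reactant at its lowest located minimum at ωB97M-V/def2-TZVP//B3LYP-D3(BJ)/def2-SVP in the gas phase, came out 0.7 kcal/mol too small, which counts as a hit. The barrier in electronic energy above the reactant at its lowest located minimum at ωB97M-V/def2-TZVP//B3LYP-D3(BJ)/def2-SVP in the gas phase of the E-alkene path lies 3.2 kcal/mol below that of the Z-alkene path. The E-alkene path is favoured over the Z-alkene path, of the paths computed.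

What, then, distinguishes the two saddle points? For the progress of the changing bonds, by bond order is meant the Wiberg bond order in the IAO basis, at B3LYP-D3(BJ)/def2-SVP. The transition state is early in both paths. Each path has its own pair of changing bonds to examine, N7-C9 and O1-C5. At the E-alkene transition state, N7-C9 is less advanced than O1-C5, and at the Z-alkene transition state, N7-C9 is less advanced than O1-C5. The two paths are about the same in the mean share of their change in bond order that the two forming and breaking bonds have made, the share of its change in bond order that N7-C9 has made, the share of its change in bond order that O1-C5 has made and the synchronicity, all at the transition state.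

The two alkenes at the ends of the paths remain to be compared. For these products, the reaction energy in electronic energy between the separate, relaxed molecules of the two sides at ωB97M-V/def2-TZVP//B3LYP-D3(BJ)/def2-SVP in the gas phase on the E-alkene path, -29.1 kcal/mol, is lower than that on the Z-alkene path, -27.4 kcal/mol. Last stands the same pair of barriers at the level of the geometries, where the barrier in electronic energy above the reactant at its lowest located minimum at B3LYP-D3(BJ)/def2-SVP in the gas phase on the E-alkene path, 9.6 kcal/mol, is lower than that on the Z-alkene path, 12.3 kcal/mol.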